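The bonds to be made and broken are named by the labels of `C[C:8](N)([C:2](=O)O)[CH2:5][NH2:4]>>C[C:8](N)=[CH2:5].O=[C:2](O)[NH2:4]`: C2-N4 forms, while C8-C2 and C5-N4 break. In this step a carbon-nitrogen bond forms, a carbon-carbon bond breaks, a carbon-nitrogen bond breaks and a carbon-carbon single bond becomes a double bond; the steps of its class, steps that start from one molecule, taken from two public data sets and computed anew, all share this pattern of bonds between the same elements. The sorting looks at the changing bonds and at which of them share an atom, at nothing beyond in the molecule; the members hold up to 10 non-hydrogen atoms. The reactant `C[C:8](N)([CH2:5][NH2:4])[C:2](=O)O` is an open-chain amino acid with two amino groups and one carboxylic acid group. C8 carries no hydrogen: it bears a methyl group, an amino group, the carboxyl carbon C2 and the methylene carbon C5. C2 bears a carbonyl oxygen and a hydroxyl group in addition to C8. C5 bears two hydrogens in addition to C8 and N4, and N4 is a primary amino nitrogen bound to C5 alone among the heavy atoms. In the reactant, the chain from C2 to N4 runs through C8 and C5, with no direct link between the two end atoms. At the saddle point, C2, N4, C5 and C8 form a ring of four atoms. In the enamine `[CH2:5]=[C:8](C)N`, C8-C5 rises to a double bond, and C5 is now a terminal methylene carbon with two hydrogens. In carbamic acid `[NH2:4][C:2](=O)O`, C2 now bears N4 as an amino group beside its carbonyl oxygen and hydroxyl group. Gas phase, electronic energies, barriers from the minimum at the reactant end of the path; the geometries come from B3LYP-D3(BJ)/def2-SVP. Between M06-2X/def2-TZVP and ωB97M-V/def2-TZVP this step's barrier moves by -0.8 kcal/mol: from 73.1 kcal/mol to 72.3 kcal/mol. For that change the class's median is +0.1 kcal/mol over 419 steps computed alike; eight of ten lie between -1.2 kcal/mol and +1.2 kcal/mol; this step lies inside that span. In the median the class hardly moves, by +0.1 kcal/mol: what matters is the allowance; for a next step of this class computed alike, add the class's median to its barrier at M06-2X/def2-TZVP and allow 1.3 kcal/mol either way for the barrier at ωB97M-V/def2-TZVP: the sum lay that near in eight of ten or more of the steps counted. Taken as it is, this step's barrier at M06-2X/def2-TZVP misses the one at ωB97M-V/def2-TZVP by 0.8 kcal/mol; once the median is added the distance is 0.9 kcal/mol (the sum: 73.2 kcal/mol): within the allowance; for this one step adding the median widens the miss. This step is itself among the 419 steps counted.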